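`FC(F)[C:9]#[N+:3][S-:2].N#CC/[N:7]=[CH:8]/c1ccccc1>>N#CC[N:7]1[C:9](C(F)F)=[N:3][S:2][C@H:8]1c1ccccc1`

`FC(F)(F)[C:9]#[N+:3][S-:2].N#CC/[N:7]=[CH:8]/c1ccccc1>>N#CC[N:7]1[C:9](C(F)(F)F)=[N:3][S:2][C@H:8]1c1ccccc1`

Taken from left to right as drawn, each of the two reactions is a 1,3-dipolar cycloaddition of a nitrile sulfide to an imine.

The difluoromethyl member and the trifluoromethyl member start from the same imine on the left-hand side: N7 carries a cyanomethyl group, C8 carries a hydrogen and a phenyl ring, and a double bond joins N7 to C8. Beside the imine stands a nitrile sulfide, a chain of three atoms, C9, N3 and S2, with a triple bond between C9 and N3, a positive charge drawn on N3 and a negative charge drawn on S2. The right-hand side of each reaction is a single molecule that holds a five-membered ring. Going round that ring, the atoms are N7, C9, N3, S2 and C8. Two bonds form, the same two in both members: C9-N7 and S2-C8. No link between two atoms is gone. N7-C8 drops to a single bond, and C9-N3, triple on the left, is double on the right. The formal charges on N3 and S2 are gone as well. The one group that is changed sits on C9: a difluoromethyl group in the difluoromethyl member, a trifluoromethyl group in the trifluoromethyl member. On the left-hand side, the group is attached to C9 at the carbon end of the nitrile sulfide. On the right-hand side, it is attached to the same atom, now a ring atom between N7 and N3. On both sides it stands directly on an atom whose bonds change.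

Lower means more negative or less positive, and a lower member is named only where the two differ by more than 1.0 kcal/mol; neither the kind of energy nor the medium changes: each number is an electronic reaction energy in the gas phase; the four numbers rest on the structures optimised at B3LYP-D3(BJ)/def2-SVP; both reaction energies are defined alike: the difference between the separate, relaxed molecules of the two sides, with the left-hand side subtracted.

The difluoromethyl member has a reaction energy of -47.4 kcal/mol at B3LYP-D3(BJ)/def2-SVP, the trifluoromethyl member one of -47.4 kcal/mol; the two are the same to the tenth: too close to call.

The difluoromethyl member's reaction energy at ωB97M-V/def2-TZVP amounts to -52.6 kcal/mol, the trifluoromethyl member's to -54.4 kcal/mol; the two differ by 1.8 kcal/mol, with the trifluoromethyl member the lower.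

The difference, the trifluoromethyl member's reaction energy less the difluoromethyl member's, is itself a reaction energy: that of a formal exchange, the trifluoromethyl member's reaction run forwards and the difluoromethyl member's run backwards.

Between B3LYP-D3(BJ)/def2-SVP and ωB97M-V/def2-TZVP the shifts in reaction energy are -5.2 kcal/mol for the difluoromethyl member, -7.0 kcal/mol for the trifluoromethyl member; with its sign, the difference is 0.0 kcal/mol before and -1.8 kcal/mol after the change, 1.8 kcal/mol apart.

Within the class (67 counted pairs from 56 reactions), 0.7 kcal/mol is the median size of a difference's change, 5.4 kcal/mol that of a reaction energy's shift; in eight pairs out of ten the change is 1.4 kcal/mol or less; ranking is possible at B3LYP-D3(BJ)/def2-SVP for 51 pairs: at ωB97M-V/def2-TZVP the ranking comes out the same in 49, opposite in none, too close to call in 2; the pairs counted for the class include this pair.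

If a pair is a new one of this class, carry the difference at B3LYP-D3(BJ)/def2-SVP over unchanged; eight times out of ten the difference at ωB97M-V/def2-TZVP lies within 1.4 kcal/mol of that; the ranking is kept in 49 of 51 ranked pairs; a difference changes by 0.7 kcal/mol in the median, a reaction energy on its own shifts by 5.4 kcal/mol: at least twice as much; whether either level is right in itself, these counts do not say.

This pair: a change of 1.8 kcal/mol in the difference, outside the 1.4 kcal/mol that covers eight pairs in ten; the call is too close at B3LYP-D3(BJ)/def2-SVP; at ωB97M-V/def2-TZVP the lower reaction energy belongs to the trifluoromethyl member.

How often such an estimate holds was counted on some computed cases of the class; for further cases it may hold less often.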